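The forecaster pictured a carbanionic carbon on a positively charged sulfur at first sight of the structures. The step is `CC(=O)OC[C:7](=[CH2:2])[CH2:6][S@@+:9](C)[CH2-:3]>>CC(=O)OC[C:7]([CH2:2][CH2:3][S:9]C)=[CH2:6]`. The step drawn here, read from left to right, is a [2,3]-sigmatropic rearrangement of an allylic sulfonium or ammonium ylide.

In the drawn reactant, C3 carries the negative formal charge and is bonded to S9, which bears the positive formal charge, a methyl group and C6. From C6 the allyl unit runs to C7 and on to the terminal methylene C2, and C7 also carries the acetoxymethyl group. Across the arrow C2-C3 forms, C6-S9 breaks, C2-C7 drops to a single bond and C7-C6 rises to a double bond. The product is a neutral sulfide with no formal charges.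

The forecaster pictured a transition state ring of five atoms made of C3, S9, C6, C7 and C2. It reasoned that the ylide lone pair would flow toward C2 and that the pi electrons would flow toward the breaking carbon-sulfur bond. The forecaster reasoned that the change from an inner salt with separated formal charges to a neutral molecule would supply a large driving force. It concluded that the transition state would be early, with both partial bonds long and the carbon skeleton only beginning to reorganize. The forecaster expected the forming C2-C3 bond to be long at that point, and it expected C6-S9 to be stretched only modestly from its normal bonded value. For the barrier, the forecaster reasoned that the ylide was already a high-energy species and that the cyclic transition state was well organized. The acetoxymethyl group was mistakenly thought to be remote from the electron flow, though it sits directly on C7 of the reacting allyl unit, and the forecaster expected it to raise the barrier only marginally.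

The calculation takes up the two drawn bonds in turn. For the breaking bond, the optimised structures have C6-S9 at 1.97 Å at the reactant end of the path and C6-S9 at 2.27 Å at the transition state. The forecast of 2.30 Å for C6-S9 turned out 0.03 Å too long, which counts as a hit. The new carbon-carbon bond then comes out with C2-C3 at 1.54 Å at the product end of the path and C2-C3 at 2.88 Å at the transition state. The forecast of 2.35 Å for C2-C3 turned out 0.53 Å too short.

By bond order is meant the Wiberg bond order in the IAO basis, by charge the IAO charge, at B3LYP-D3(BJ)/def2-SVP. How far have the bonds moved? The two drawn bonds stand with a bond order of 0.18 for C2-C3 at the transition state and a bond order of 0.42 for C6-S9. The neighbouring bonds stand with a bond order of 1.25 for C7-C6, a bond order of 1.68 for C2-C7 and a bond order of 1.37 for S9-C3. In terms of progress, C2-C3 has made 14% of its change in bond order, and C6-S9 has made 37% of its change in bond order. At the transition state, C2-C3 is less advanced than C6-S9. On average the two forming and breaking bonds stand at 26% of their change in bond order at the transition state. On the position of the saddle point along the path, the blind forecast that the transition state would be early holds: the transition state is early.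

The atoms of the ylide unit come next. The calculation has S9 with a charge of 0.71 e at the reactant end of the path and C3 with a charge of -0.78 e, then S9 with a charge of 0.58 e at the transition state and C3 with a charge of -0.65 e.

Energies remain. The setting, unless another is named: electronic energy with zero-point energy, B3LYP-D3(BJ)/def2-TZVP//B3LYP-D3(BJ)/def2-SVP, the gas phase, with a barrier measured from the reactant at its lowest located minimum. For the overall change the calculation has a reaction energy that comes to -45.8 kcal/mol in electronic energy with zero-point energy between the reactant and the product, each at its lowest located minimum at B3LYP-D3(BJ)/def2-TZVP//B3LYP-D3(BJ)/def2-SVP in the gas phase. The height of the climb is the last question. Level after level on the same structures (the saddle point and the minima on both sides, from B3LYP-D3(BJ)/def2-SVP), the barrier in electronic energy with zero-point energy above the reactant at its lowest located minimum in the gas phase reads 1.0 kcal/mol at B3LYP-D3(BJ)/def2-SVP, 6.0 kcal/mol at M06-2X/def2-TZVP, 2.8 kcal/mol at PBE0-D3(BJ)/def2-SVP, 6.9 kcal/mol at ωB97M-V/def2-TZVP and 3.0 kcal/mol at B3LYP-D3(BJ)/def2-TZVP. The blind forecast of 16.0 kcal/mol for the barrier in electronic energy with zero-point energy above the reactant at its lowest located minimum at B3LYP-D3(BJ)/def2-TZVP//B3LYP-D3(BJ)/def2-SVP in the gas phase turned out 13.0 kcal/mol too high.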